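How does this step run, bond by bond, and how high is its barrier: `C[C:1](=[O:6])/[CH:2]=[CH:5]/Cl.C/[CH:7]=[CH:8]\c1cc(F)cc(F)c1>>C[C:1]1=[CH:2][C@H:5](Cl)[C@@H:7](C)[C@@H:8](c2cc(F)cc(F)c2)[O:6]1`?

In the first partner, C5 carries the chlorine and is double-bonded to C2. C2 bears a hydrogen and is joined to C1, which carries a methyl group and is double-bonded to O6. In the second partner, C7 carries a methyl group, C8 carries the difluorophenyl ring, and the two are double-bonded to each other. Two bonds form, C5-C7 and O6-C8. The ring in the drawn product has six atoms: O6, C1, C2, C5, C7 and C8. C2-C1 rises to a double bond, while C5-C2, C1-O6 and C7-C8 each drop to a single bond.

As drawn, from left to right, this step is a hetero-Diels-Alder reaction of a heterodiene with an alkene.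

The forecaster reasoned that the aryl ring would enrich the alkene and that the alkene would donate into an electron-poor enone. The forecaster judged C7 to be the more nucleophilic end and C5 the best acceptor. C5-C7 should therefore change before O6-C8, because O6 would be only a weak nucleophile. The forecaster concluded that there would be one transition state and no intermediate, so that the path would run in one stage. The transition state should be central. The forecaster reasoned that neutral, unactivated partners in the gas phase would set the height of the barrier.

The setting, unless another is named: electronic energy, B3LYP-D3(BJ)/def2-SVP, the gas phase, with a barrier measured from the complex of the two partners. The transition state computed for this step is the exo one; the endo one lies lower in energy. By bond order is meant the Wiberg bond order in the IAO basis, by charge the IAO charge.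

Where does the transition state lie on the path? The transition state is reached at 48% of the stretch of the path in which the bonds change. For C5-C7 and O6-C8, the point at 49% of the stretch of the path in which the bonds change has an electronic energy at B3LYP-D3(BJ)/def2-SVP in the gas phase of 30.3 kcal/mol above the complex of the two partners, with 2.04 Å for C5-C7 (bond order 0.50), 2.09 Å for O6-C8 (0.33). On the location of the saddle, the blind forecast that the transition state would be central holds: judged by how far the bond changes have come at the transition state, 41% on average (under 40% early, over 60% late), the transition state is central; the per cent of the stretch says where it lies on the way, which is another measure.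

Do C5-C7 and O6-C8 change one after the other? The blind forecast that C5-C7 would change before O6-C8 along the path has the numbers leaning in its favour: they put C5-C7 ahead, though not by enough on every measure for a firm call. As for the form of the path, the forecast that the path would run in one stage holds: the path runs in one stage.

How high is the barrier? The calculation gives a 35.1 kcal/mol barrier at ωB97M-V/def2-TZVP//B3LYP-D3(BJ)/def2-SVP in the gas phase, in electronic energy, above the complex of the two partners, beside a 30.3 kcal/mol barrier at B3LYP-D3(BJ)/def2-SVP in the gas phase, in electronic energy, above the complex of the two partners. The blind forecast of 24.0 kcal/mol for the barrier in electronic energy above the complex of the two partners at B3LYP-D3(BJ)/def2-SVP in the gas phase lies 6.3 kcal/mol under the calculated value.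

For C5-C7 and O6-C8 once more, the point at 95% of the stretch of the path in which the bonds change has an electronic energy at B3LYP-D3(BJ)/def2-SVP in the gas phase of 1.0 kcal/mol above the complex of the two partners, with 1.58 Å for C5-C7 (bond order 0.95), 1.62 Å for O6-C8 (0.83). At 95% of that stretch the path is not yet at its end: the energy there lies 21.0 kcal/mol above the minimum at the product end of the path. For the whole step, the calculation finds a -20.0 kcal/mol reaction energy at B3LYP-D3(BJ)/def2-SVP in the gas phase, in electronic energy, between the minima at the two ends of the path.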